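`CC[C:6]#[N+:9][CH2-:2].COC[C:7]#[CH:1]`

Two bonds have to be made here, C6-C7 and C2-C1, and you can read both off the drawing: `CC[C:6]#[N+:9][CH2-:2].COC[C:7]#[CH:1]>>CC[C:6]1=[N:9][CH2:2][CH:1]=[C:7]1COC`. Which bonds have to break? None is drawn as breaking. C7-C1 is a triple bond on the left and drops to a double bond on the right, and the same goes for C6-N9.

Now look at the atoms. In the first molecule, C6 carries the ethyl group, N9 bears the formal positive charge and C2 the formal negative one. In the second molecule, C7 carries the methoxymethyl group and C1 is the end carbon with its one hydrogen. On the right, C6, N9, C2, C1 and C7 make up a ring of five atoms.

The step drawn here, read from left to right, is a 1,3-dipolar cycloaddition of a nitrile ylide to an alkyne.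

So what is open? How high is the barrier to this ring, and how much does that number depend on the level you use? And what is the reaction energy at each level?

The saddle point and the minima on both sides were optimised at B3LYP-D3(BJ)/def2-SVP. Every other level you meet below is a single point on those geometries. Here the level is B3LYP-D3(BJ)/def2-SVP in the gas phase, energies are told in electronic energy and a barrier is measured from the separated molecules, save where something else is named.

What does a change of level do to the barrier? Going from B3LYP-D3(BJ)/def2-SVP to M06-2X/6-311+G(d,p)//B3LYP-D3(BJ)/def2-SVP, in electronic energy in the gas phase, raises the barrier, counted from the separated molecules, by 1.9 kcal/mol. Keep the saddle point in place and take the next basis set: going from B3LYP-D3(BJ)/def2-SVP to M06-2X/def2-TZVP//B3LYP-D3(BJ)/def2-SVP, in electronic energy in the gas phase, raises the barrier, counted from the separated molecules, by 2.8 kcal/mol. Then comes a different functional on the basis set you just met: going from B3LYP-D3(BJ)/def2-SVP to ωB97M-V/def2-TZVP//B3LYP-D3(BJ)/def2-SVP, in electronic energy in the gas phase, raises the barrier, counted from the separated molecules, by 2.3 kcal/mol.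

How high is the barrier itself, then? Start from the optimisation: the calculation gives a 3.2 kcal/mol barrier above the separated molecules, in electronic energy at B3LYP-D3(BJ)/def2-SVP in the gas phase. With the first single point, the step has a 5.1 kcal/mol barrier above the separated molecules, in electronic energy at M06-2X/6-311+G(d,p)//B3LYP-D3(BJ)/def2-SVP in the gas phase. With the next basis set, it carries a 6.0 kcal/mol barrier above the separated molecules, in electronic energy at M06-2X/def2-TZVP//B3LYP-D3(BJ)/def2-SVP in the gas phase. The last of the single points assigns it a 5.5 kcal/mol barrier above the separated molecules, in electronic energy at ωB97M-V/def2-TZVP//B3LYP-D3(BJ)/def2-SVP in the gas phase.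

Now the reaction energy, with the levels in the same order. From the optimisation you get a reaction energy that comes to -96.0 kcal/mol between the separate, relaxed molecules of the two sides, in electronic energy at B3LYP-D3(BJ)/def2-SVP in the gas phase. The first single point gives the step a reaction energy that comes to -95.5 kcal/mol between the separate, relaxed molecules of the two sides, in electronic energy at M06-2X/6-311+G(d,p)//B3LYP-D3(BJ)/def2-SVP in the gas phase. The next basis set brings a reaction energy that comes to -93.7 kcal/mol between the separate, relaxed molecules of the two sides, in electronic energy at M06-2X/def2-TZVP//B3LYP-D3(BJ)/def2-SVP in the gas phase. For the final single point, you have a reaction energy that comes to -98.5 kcal/mol between the separate, relaxed molecules of the two sides, in electronic energy at ωB97M-V/def2-TZVP//B3LYP-D3(BJ)/def2-SVP in the gas phase.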